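Which of the new bonds in this step gets going first? Let us put the reaction on the board and read it slowly: `CC(C)(OC(F)(F)F)[C:3]#[CH:5].C[B:4](Cl)[Cl:1]>>CC(C)(OC(F)(F)F)/[C:3](=[CH:5]/[Cl:1])[B:4](C)Cl`. As drawn, from left to right, this step is a haloboration of an alkyne, boron and the halogen adding to one side over four centres. Partner A is `[CH:5]#[C:3]C(C)(C)OC(F)(F)F`, which bears C3 and C5, and partner B is `C[B:4](Cl)[Cl:1]`, which bears Cl1 and B4.

Start with partner A. C3 is the inner alkyne carbon, and it carries a carbon with two methyl groups and a trifluoromethoxy group. C5 is the terminal alkyne carbon, and it carries one hydrogen. Now partner B: B4 carries a methyl group and two chlorines, and Cl1 is the chlorine that travels. In the product, B4 is bonded to C3 and Cl1 is bonded to C5, while the methyl group and the other chlorine stay on B4. So C3-B4 forms, C5-Cl1 forms and B4-Cl1 breaks, and C3-C5, a triple bond as drawn, stands as a double bond in the product.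

That leaves us with several open questions. Do these bonds change in one sweep or in separate stages? How far has each one come at the saddle point? Which partner gives electrons to the other? What does it cost to bend each partner into shape?

We begin with the geometry. The optimised transition state has C3-B4 at 1.76 Å and C5-Cl1 at 2.48 Å and B4-Cl1 at 1.94 Å at the transition state, with a single imaginary frequency of 210i cm-1. For comparison, the ends of the path carry B4-Cl1 at 1.76 Å at the reactant end of the path, C3-B4 at 1.57 Å at the product end of the path and C5-Cl1 at 1.75 Å.

To follow each bond's progress, we turn to bond orders. Bond orders are Wiberg bond orders in the IAO basis and charges are IAO charges, at B3LYP-D3(BJ)/def2-SVP. The bond order of C5-Cl1 at the transition state, 0.20, is smaller than that of C3-B4, 0.58. Measured against the whole path, C3-B4 has made 60% of its change in bond order at the transition state, C5-Cl1 has made 19% of its change in bond order, and B4-Cl1 has made 34% of its change in bond order. On average the three forming and breaking bonds stand at 38% of their change in bond order, and the transition state is early. Along the path the bonds change in one stage. As for the sequence, along the path C3-B4 changes before C5-Cl1, and along the path C5-Cl1 and B4-Cl1 change together.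

Which way has the charge gone by the saddle point? Partner A has given up 0.29 e of charge at the transition state, and partner B has taken up 0.29 e of charge at the transition state. At the terminal carbon, we set a charge of -0.21 e on C5 at the reactant end of the path beside a charge of 0.02 e on C5 at the transition state. For the travelling chlorine, we set a charge of -0.06 e on Cl1 at the reactant end of the path beside a charge of -0.18 e on Cl1 at the transition state.

Now we come to the energies. Read them this way: unless the sentence names something else, read every energy as electronic energy at ωB97M-V/def2-TZVP on geometries from B3LYP-D3(BJ)/def2-SVP in the gas phase and every barrier as measured from the separated molecules. Which pairing of frontier orbitals lies closer? The gap from the HOMO of partner B to the LUMO of partner A at B3LYP-D3(BJ)/def2-SVP, 8.7 eV, is larger than the gap from the HOMO of partner A to the LUMO of partner B at B3LYP-D3(BJ)/def2-SVP, 6.7 eV. How high is the climb? The calculation gives a barrier of 17.9 kcal/mol in electronic energy above the separated molecules at ωB97M-V/def2-TZVP//B3LYP-D3(BJ)/def2-SVP in the gas phase. And what is the bill for bending the partners, set against what they gain from each other? The 15.2 kcal/mol of electronic energy to distort partner A, the 27.1 kcal/mol of electronic energy to distort partner B and the electronic interaction energy of -28.3 kcal/mol between them add up to the barrier of 14.0 kcal/mol in electronic energy above the separated molecules at B3LYP-D3(BJ)/def2-SVP in the gas phase. Where does the step end? It closes with a reaction energy of -15.4 kcal/mol in electronic energy between the separate, relaxed molecules of the two sides at ωB97M-V/def2-TZVP//B3LYP-D3(BJ)/def2-SVP in the gas phase.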